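`COc1ccc([C:9](=[O:7])[SiH:2](C)C)cc1>>COc1ccc([C:9][O:7][SiH:2](C)C)cc1`

`C[SiH:2](C)[C:9](c1ccncc1)=[O:7]>>C[SiH:2](C)[O:7][C:9]c1ccncc1`

Taken from left to right as drawn, the one reaction is a 1,2-shift of silicon from carbon to oxygen in an acylsilane and so is the other.

The single change between the two structures is the group on C9: a 4-methoxyphenyl group in the 4-methoxyphenyl member and a 4-pyridyl group in the 4-pyridyl member. In the 4-methoxyphenyl group, a methoxy group stands on the ring carbon opposite the ring carbon bonded to C9; in the 4-pyridyl group, a ring nitrogen occupies that position. On the left-hand side of each reaction stands the acylsilane, in which C9 carries the ring, a double bond to O7 and a single bond to Si2. On the right-hand side stands an isomer in which O7 links Si2 to C9, and C9 has two bonds, one to O7 and one to the ring. The right-hand side has a new Si2-O7 bond. Si2-C9 is lost, and C9-O7 drops to a single bond. On both sides of each reaction, the changed group sits directly on C9, an atom whose bonds change.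

Reactants and products keep the structures optimised at B3LYP-D3(BJ)/def2-SVP, where their harmonic frequencies are computed as well; one definition serves both members: right-hand side less left-hand side, taken between the reactant and the product, each at its lowest located minimum; the four reaction energies are computed at B3LYP-D3(BJ)/def2-SVP for the gas phase; which member has the lower, that is the more negative, reaction energy is said only for differences above 1.0 kcal/mol; free energy is meant at 298.15 K, with each molecule as an ideal gas at 1 atm.

The reaction energies in electronic energy are 30.0 kcal/mol (the 4-methoxyphenyl member) and 31.2 kcal/mol (the 4-pyridyl member), so that the 4-methoxyphenyl member lies 1.2 kcal/mol lower.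

In free energy the reaction energy of the 4-methoxyphenyl member is 29.5 kcal/mol and that of the 4-pyridyl member 30.2 kcal/mol; the two differ by 0.7 kcal/mol: too close to call.

Run the 4-pyridyl member's reaction forwards and the 4-methoxyphenyl member's backwards, on paper: the energy of that exchange is the 4-pyridyl member's reaction energy less the 4-methoxyphenyl member's.

From electronic energy to free energy, -0.5 kcal/mol is the shift of the 4-methoxyphenyl member's reaction energy and -1.0 kcal/mol that of the 4-pyridyl member's; with its sign, the difference is +1.2 kcal/mol before and +0.7 kcal/mol after the change, 0.5 kcal/mol apart.

From 80 reactions of this class 98 pairs were formed and counted: one reaction energy shifts by 0.8 kcal/mol and a pair's difference by 0.4 kcal/mol (median sizes); in eight pairs out of ten the difference changes by 0.6 kcal/mol at most; 47 pairs can be ranked in electronic energy, and in free energy the ranking is unchanged in 41, reversed in none and lost, as too close, in 6; this pair was itself counted.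

For one more pair from the class, the difference in electronic energy serves as the estimate in free energy, to within 0.6 kcal/mol eight times out of ten; the lower member stays the lower in 41 of 47 pairs that can be ranked; for a single reaction energy the median shift is 0.8 kcal/mol, two times the difference's 0.4 kcal/mol or more; the counts compare one setting with the other and give no verdict on the harmonic treatment.

Carried over unchanged, this pair's difference would be off by 0.5 kcal/mol, within the 0.6 kcal/mol allowed; and a ranking is possible in electronic energy (the 4-methoxyphenyl member lower) but not in free energy.

How often such an estimate holds was counted on some computed cases of the class; for further cases it may hold less often.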